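Which bonds change in `CO[C:5](=O)[C@:7]1(C)[CH:1]=[CH:9][CH:6]=[C:2]1OC(C)C>>CO[C:5](=O)[C@:2]1(OC(C)C)[C:7](C)=[CH:1][CH:9]=[CH:6]1`, and what barrier does this step carry?

The bond to be made is C5-C2, and the bond to be broken is C5-C7. As drawn, from left to right, this step is a [1,5]-sigmatropic shift of an acyl group around a cyclopentadiene ring.

Start with the reactant. Its ring holds five carbons, which run C7, C1, C9, C6, C2 and back to C7. C7 is the one saturated carbon of that ring. It bears a methyl group and the methyl ester group, which is attached through its carbonyl carbon, C5. This makes C7 a quaternary stereocentre. Around the rest of the ring, one double bond joins C1 to C9 and another joins C6 to C2. C1, C9 and C6 each carry one hydrogen, and C2 carries the isopropoxy group through its oxygen. The ester group therefore starts on C7, right beside the ring carbon that holds the isopropoxy oxygen. C7 and C2 are neighbours, and the single bond between them stands on both sides of the arrow.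

In the product, C2 is the saturated ring carbon and the new stereocentre, bearing both the ester group and the isopropoxy group. The ester group itself is intact, with C5 still holding its carbonyl oxygen and its methoxy group. C7 keeps its methyl group and now has a ring double bond, as C7-C1 rises to a double bond. C6-C9 also rises to a double bond, while C2-C6 and C9-C1 each drop to a single bond.

Electronic energies in the gas phase, barriers from the reactant at its lowest located minimum; both levels on geometries from B3LYP-D3(BJ)/def2-SVP. This step's barrier reads 34.2 kcal/mol at M06-2X/def2-TZVP and 36.0 kcal/mol at ωB97M-V/def2-TZVP, a move by +1.8 kcal/mol. Its class, 60 steps computed alike, has a median of +1.5 kcal/mol for that change, with eight of ten from +1.1 kcal/mol to +1.9 kcal/mol: this step lies inside that span. In eight of ten or more of these steps the class's median, added to the barrier at M06-2X/def2-TZVP, gave the barrier at ωB97M-V/def2-TZVP to within 0.4 kcal/mol: on a next step of the class computed alike allow for that much. This step's own sum, 35.7 kcal/mol, misses its barrier at ωB97M-V/def2-TZVP by 0.3 kcal/mol: within the allowance.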